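The reactant side as drawn is a three-membered carbon ring that carries an exocyclic imine on one ring carbon and, on a neighbouring ring carbon, a carbonic acid monoester held through oxygen: `[H]/N=[C:4]1/C[CH:6]1[O:7][C:8](=O)O>>[H]/N=[C:4](/C[CH:6]=[O:7])[C:8](=O)O`. On the product side the ring is open, with an aldehyde at one end of the chain and a carboxylic acid group on the imine carbon. C8-C4 forms, while C4-C6 and C8-O7 break.

Reactant end of the path, transition state, product end: in that order, the labelled atoms' IAO charges, at B3LYP-D3(BJ)/def2-SVP, in e: C4 0.16, 0.08, 0.14; C6 0.02, 0.23, 0.28; O7 -0.36, -0.51, -0.37; C8 0.67, 0.59, 0.49. O7 is the ester oxygen that links the ring carbon to the carboxyl carbon and ends as the aldehyde oxygen; of the three places it is at the transition state that O7 is most negative: by 0.15 e against the reactant end of the path, by 0.14 e against the product end. C6 is the ring carbon that bears this oxygen and ends as the aldehyde carbon, and among the labelled atoms C6 has become more positive by 0.21 e on the way to the transition state, more than any other. Signs left aside, there is more charge on the labelled atoms at the transition state than at the reactant end of the path or at the product end.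

Once more in the order reactant end of the path, transition state, product end, the bonds that change have these Wiberg orders (IAO basis, at B3LYP-D3(BJ)/def2-SVP): C8-C4 0.00, 0.36, 0.93; C4-C6 0.95, 0.47, 0.00; C8-O7 1.02, 0.40, 0.00; C6-O7 0.92, 1.19, 1.94. The carboxyl carbon C8 leaves the ester oxygen and is attached to the imine carbon C4 within a ring of four reacting atoms at the transition state; of the bonds that form or break, C8-O7, which breaks, has come furthest at the transition state, 61% of its change in bond order, and C8-C4, which forms, least, 39%. The Wiberg orders of an atom's own changing bonds, summed at the reactant end of the path, then at the transition state, then at the product end: O7 (C8-O7 and C6-O7): 1.94, 1.59, 1.94, with its lowest value at the transition state; C6 (C4-C6 and C6-O7): 1.87, 1.66, 1.94, with its lowest value at the transition state. Where a labelled atom with two or more changing bonds is more negative at the transition state than at either end of the path, the sum of these bonds' orders is lowest at the transition state, by 0.10 or more against both ends, in 95 of every 100 such atoms in the steps computed for this set as this one was, neither lowest nor highest by that much in 5, and highest in 0; O7 belongs to the 95 with the lowest sum at the transition state. For this migration of the carboxyl group with opening of the carbon ring, the calculation finds a 72.2 kcal/mol barrier in electronic energy above the minimum at the reactant end of the path at ωB97M-V/def2-TZVP//B3LYP-D3(BJ)/def2-SVP in the gas phase.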